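`C[Si:6](C)(C)[C:2](c1ccc(C(F)(F)F)cc1)=[O:8]`

Si6-O8 is the bond to make and Si6-C2 the bond to break, read off this reaction: `C[Si:6](C)(C)[C:2](c1ccc(C(F)(F)F)cc1)=[O:8]>>C[Si:6](C)(C)[O:8][C:2]c1ccc(C(F)(F)F)cc1`. The step drawn here, read from left to right, is a 1,2-shift of silicon from carbon to oxygen in an acylsilane.

Left side, atom by atom. Si6 has four single bonds: three to methyl groups and one to C2. C2 has three neighbours: Si6, O8 through a double bond, and one carbon of a benzene ring. O8 is bound to C2 alone and carries nothing else. The ring has a trifluoromethyl group para to the carbon that holds C2. No hydrogen sits on C2 or on O8, and no formal charge is drawn anywhere.

Right side, same atoms, same order of inspection. Si6 still has its three methyl groups, and its fourth bond now goes to O8. O8 has two single bonds, one to Si6 and one to C2. C2 has two neighbours as drawn, O8 and the ring carbon, and nothing else, so the product is a carbene with the silyl group on oxygen.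

So the account of the step is short enough to keep in my head. One molecule goes in, one molecule comes out, and the atoms are the same on both sides. Si6-C2 breaks. Si6-O8 forms. C2-O8 drops to a single bond. The silicon atom changes partner between two atoms that stay bonded to each other on both sides, C2 and O8. The methyl groups travel with Si6, and the substituted ring stays on C2. None of the ring's bonds, and none of the bonds of the trifluoromethyl group, stands among those that change.

Counting bonds at each reacting atom as a check: Si6 has four on the left and four on the right; O8 has two on the left and two on the right; C2 has four on the left and two on the right. The whole change in count sits at C2.

A bond's progress is the share made of its change in Wiberg bond order from end to end of the path; the energies, electronic, in the gas phase, at B3LYP-D3(BJ)/def2-SVP, count from the minimum at the reactant end of the path. This step's barrier is 35.8 kcal/mol and its reaction energy +28.2 kcal/mol. The saddle point in numbers: Si6-O8 1.88 Å (bond order 0.40) and Si6-C2 2.05 Å (bond order 0.48). The 50 steps of its class, computed alike, have a median of 56% for how far the two forming and breaking bonds have come at the saddle point, and eight of ten lie between 50% and 62%; here it is 51% on the mean: this step lies at the lower edge of that span, within a point of its end. Cut in two at their median reaction energy, +32.5 kcal/mol, these steps part so: the less uphill half has its saddle points at a median of 51%, the other half at 58%: in this class the bonds have come less far at the saddle points of the less uphill steps; this step is of the less uphill half. Its class beside two others computed alike, in the order of their median reaction energies; each gives that median and the median of how far the bonds have come at the saddle points: a 1,3-dipolar cycloaddition of a nitrile oxide to a thiocarbonyl group, 64 steps: -35.4 kcal/mol, 23%; a 1,3-dipolar cycloaddition of an azimine to an alkene, 202 steps: -29.3 kcal/mol, 39%; this step's class, 50 steps: +32.5 kcal/mol, 56%. Eight of ten or more of the steps of this step's class keep within 6 points of its median; allow for as much on a next step of the class; less far the less uphill that next step is. At the more reliable ωB97M-V/def2-TZVP the median reaction energy for the 1,3-dipolar cycloaddition of a nitrile oxide to a thiocarbonyl group would be about -45 kcal/mol in place of -35.4 kcal/mol.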